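Exam question: which bonds does nitrous oxide make with this alkyne, between which labelled atoms, and what margin belongs on a further step of the same class?

In the alkyne `CC(=O)N(C)C[C:1]#[CH:8]` the reacting carbons are C1 and C8: C8 is the terminal carbon and carries one hydrogen, while C1 carries a methylene group, which leads to an amide nitrogen bearing a methyl group and an acetyl group. The partner, nitrous oxide `[N-:5]=[N+:6]=[O:4]`, is a chain of three atoms with N6 in the centre, N5 at one end and O4 at the other; N5 carries a formal negative charge and N6 a formal positive charge. The product side holds one molecule, `CC(=O)N(C)C[c:1]1[n:5][n:6][o:4][cH:8]1`.

The step drawn here, read from left to right, is a 1,3-dipolar cycloaddition of nitrous oxide to an alkyne.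

Two bonds form, O4-C8 and N5-C1: the hydrogen-bearing carbon takes the oxygen end of the chain, and the methylene-bearing carbon takes its nitrogen end. The product has a ring of five atoms, made of two carbons, two nitrogens and one oxygen. The triple bond of the alkyne and the N6-O4 double bond of nitrous oxide are absent on the product side, and no pair of atoms joined on the left is parted on the right. The product is drawn with no formal charge on any atom.

Both levels are run on one set of geometries, from B3LYP-D3(BJ)/def2-SVP; the comparison is of electronic energies in the gas phase; each reaction energy is taken between the separate, relaxed molecules of the two sides.

From B3LYP/def2-SVP to B3LYP-D3(BJ)/def2-SVP this step's reaction energy goes from -43.8 kcal/mol to -48.1 kcal/mol, a shift of -4.3 kcal/mol.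

Within the class, over 119 counted steps, the shift has a median of -4.3 kcal/mol, eight of ten from -6.0 kcal/mol to -3.9 kcal/mol; among those counted, this step lies inside that span.

For a further step of this class, the class's rule gives that step's reaction energy at B3LYP-D3(BJ)/def2-SVP as the one at B3LYP/def2-SVP less 4.3 kcal/mol, usually to within 1.7 kcal/mol, that span's farthest reach from its median; the margin tells how well the one level can stand in for the other in this class, not how accurate either is.

Worked on this step, -43.8 kcal/mol less 4.3 kcal/mol makes -48.1 kcal/mol: the value at B3LYP-D3(BJ)/def2-SVP, to the tenth; if the 4.3 kcal/mol is left out, the gap comes to 4.3 kcal/mol.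

How often such an estimate holds was counted on some computed cases of the class; for further cases it may hold less often.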